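Let us put the two partners on the board and read off what sits on the atoms that react: `N=[C:8]=[CH2:5].NO[CH2:2][NH2:9]>>[H]/N=[CH:8]/[CH3:5].[H]/[N:9]=[CH:2]/ON`. In `N=[C:8]=[CH2:5]` the central carbon C8 carries a doubly bonded nitrogen on one side and is doubly bonded to the methylene end C5 on the other. In `NO[CH2:2][NH2:9]` the carbon C2 has two hydrogens, one of them H2, and it also carries an oxygen with a terminal amino group beyond it. Its remaining neighbour is the amino nitrogen N9, and one of the two hydrogens on N9 is H9. So C2 and N9 are neighbours, and each gives away one hydrogen. C8 and C5 are neighbours too, and each takes one up.

Across the arrow, H2 goes from C2 to C8, and H9 goes from N9 to C5. C8-H2 and C5-H9 form, H2-C2 and H9-N9 break. C2-N9 rises to a double bond, and C5-C8 drops to a single bond. That turns C5 into the methyl carbon of `[H]/N=C/C`, and it leaves C2 and N9 doubly bonded in `[H]/N=C/ON`. The reacting atoms form a ring of six atoms at the transition state.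

Now the numbers come in. What follows is electronic energy at B3LYP-D3(BJ)/def2-SVP in the gas phase wherever nothing else is named, with each barrier counted from the complex of the two partners. For the bonds, the charges are IAO charges and the bond orders are of Wiberg's kind, in the IAO basis. The path has a single stage.

Our eyes go to H2 and H9 and to the four bonds C8-H2, C5-H9, H2-C2 and H9-N9: 4% into the stretch of the path in which the bonds change, the electronic energy at B3LYP-D3(BJ)/def2-SVP in the gas phase stands at 26.2 kcal/mol above the complex of the two partners; C8-H2 is 1.85 Å long (bond order 0.07), C5-H9 is 1.96 Å long (0.06), H2-C2 is 1.11 Å long (0.86), H9-N9 is 1.03 Å long (0.86).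

Where does the transition state lie? The transition state comes at 49% of the stretch of the path in which the bonds change. Judged by how far the bond changes have come, the transition state is central.

How high is that pass? The calculation gives a barrier of 47.2 kcal/mol in electronic energy above the complex of the two partners at B3LYP-D3(BJ)/def2-SVP in the gas phase. Beside it stands a barrier of 56.0 kcal/mol in electronic energy above the complex of the two partners at ωB97M-V/def2-TZVP//B3LYP-D3(BJ)/def2-SVP in the gas phase.

Which of the two new bonds has come further at the transition state? At the transition state, C8-H2 is further along than C5-H9.

And which of the two bonds that break? At the transition state, H9-N9 is less advanced than H2-C2.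

Do the bonds change together, or one after the other? Along the path C5-H9 lags behind C8-H2. Along the path H9-N9 and C5-H9 change together. For the two new bonds, C8-H2 reaches half of its change at 43% of the stretch of the path in which the bonds change, and C5-H9 reaches half of its change at 65% of that stretch.

We turn to the same four bonds once more, with C5-H9 in view: 74% into the stretch of the path in which the bonds change, the electronic energy at B3LYP-D3(BJ)/def2-SVP in the gas phase stands at 29.5 kcal/mol above the complex of the two partners; C8-H2 is 1.13 Å long (bond order 0.83), C5-H9 is 1.33 Å long (0.65), H2-C2 is 1.74 Å long (0.10), H9-N9 is 1.48 Å long (0.25).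

At 74% of that stretch the path is not yet at its end: the energy there lies 48.3 kcal/mol above the minimum at the product end of the path. The calculation finds a reaction energy of -18.8 kcal/mol in electronic energy between the minima at the two ends of the path at B3LYP-D3(BJ)/def2-SVP in the gas phase.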